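Two molecules stand on the left of `C=C/[CH:1]=[N+:7](/C)[O-:5].C1C[CH:4]=[CH:2]1>>C=C[C@H:1]1[N:7](C)[O:5][C@H:4]2CC[C@@H:2]12`. One carries a vinyl group on C1 and a methyl group on N7, and O5 is bonded to N7. C1 and N7 share a double bond, and C1 bears one hydrogen besides the vinyl group. N7 holds the formal positive charge, O5 the formal negative one. The other molecule is a four-membered ring. Its double bond joins C2 and C4, and each of these carbons bears one hydrogen and one ring methylene group.

As drawn, from left to right, this step is a 1,3-dipolar cycloaddition of a nitrone to an alkene.

C1, N7 and O5 make up the dipole, and its two ends C1 and O5 meet C2 and C4 of the alkene. C1-C2 forms and O5-C4 forms, so two new bonds link the partners. C1-N7 drops to a single bond, and C2-C4 drops to a single bond. The product holds a new five-membered ring of three carbons, one nitrogen and one oxygen, joined along one edge to the four-membered ring. The vinyl group and the methyl group stay where they are drawn, on C1 and N7, and N7 and O5 carry no formal charge in the product. The drawing leaves open where the transition state lies, how high it stands and in what order the two new bonds change.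

What follows is electronic energy at B3LYP-D3(BJ)/def2-SVP in the gas phase, with each barrier counted from the complex of the two partners, wherever nothing else is named. The bond orders are of Wiberg's kind, in the IAO basis and the charges are IAO charges. The pairs to look at along the path are C1 with C2 and O5 with C4. Once 1% of the stretch of the path in which the bonds change lies behind, the electronic energy at B3LYP-D3(BJ)/def2-SVP in the gas phase has come to 4.7 kcal/mol above the complex of the two partners; C1-C2 measures 2.85 Å (bond order 0.04), O5-C4 measures 2.53 Å (0.06).

Where does the transition state lie? The transition state lies at 50% of the stretch of the path in which the bonds change. In the transition state C1, C2, C4, O5 and N7 form a ring of five atoms, and the arrangement is exo: the rest of the ring that holds C2 and C4 points away from N7, the middle atom of the dipole. How high does it stand? The calculation gives a 16.4 kcal/mol barrier at B3LYP-D3(BJ)/def2-SVP in the gas phase, in electronic energy, above the complex of the two partners, set beside a 19.1 kcal/mol barrier at ωB97M-V/def2-TZVP//B3LYP-D3(BJ)/def2-SVP in the gas phase, in electronic energy, above the complex of the two partners. How far have the bond changes come there? Judged by how far the bond changes have come at the transition state, 39% on average (under 40% early, over 60% late), the transition state is early; the per cent of the stretch says where it lies on the way, which is another measure.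

Do O5-C4 and C1-C2 change together or one after the other? Along the path O5-C4 and C1-C2 change together. And which of the two has come further at the transition state? At the transition state, O5-C4 and C1-C2 are about equally far along. Along the path the bonds change in one stage.

Look next at C1-C2 and O5-C4: once 77% of the stretch of the path in which the bonds change lies behind, the electronic energy at B3LYP-D3(BJ)/def2-SVP in the gas phase has come to 4.8 kcal/mol above the complex of the two partners; C1-C2 measures 1.92 Å (bond order 0.72), O5-C4 measures 1.76 Å (0.71). The path goes on beyond the point at 77% of that stretch: the energy there is still 26.6 kcal/mol above the minimum at the product end of the path. The step comes out with a reaction energy of -21.8 kcal/mol at B3LYP-D3(BJ)/def2-SVP in the gas phase, in electronic energy, between the minima at the two ends of the path.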